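`C/[N:8]=[C:7](\C)[O:2][C:1](=O)c1cccc(Cl)c1>>C[N:8]([C:7](C)=[O:2])[C:1](=O)c1cccc(Cl)c1`

`COc1ccc([C:1](=O)[O:2]/[C:7](C)=[N:8]/C)cc1>>COc1ccc([C:1](=O)[N:8](C)[C:7](C)=[O:2])cc1`

Each of the two reactions drawn here, read from left to right, is a Mumm rearrangement.

The single change between the two structures is the aryl ring on C1: a 3-chlorophenyl ring in the 3-chlorophenyl member, a 4-methoxyphenyl ring in the 4-methoxyphenyl member. Everything else is drawn alike. Each starting molecule is an open-chain isoimide. C1 is a carbonyl carbon that carries the ring and is joined through O2 to C7. C7 carries a methyl group and stands in a double bond to N8, and N8 carries a methyl group of its own.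

The same bond changes are drawn for both members. N8-C1 forms and O2-C1 breaks. C7-O2 rises to a double bond, and C7-N8 drops to a single bond. The ring is bonded directly to C1, an atom where one bond forms and another breaks. The substituent on that ring stands away from the reacting atoms: in the 3-chlorophenyl member the chlorine sits on the ring carbon meta to the one bearing C1, and in the 4-methoxyphenyl member the methoxy group sits on the ring carbon para to it. Each product is an open-chain imide: N8 bears its methyl group, the aroyl carbon C1 and the acetyl carbon C7, and O2 is the carbonyl oxygen of that acetyl group.

For either member a barrier is the height above the reactant at its lowest located minimum; electronic energy and the level B3LYP-D3(BJ)/def2-SVP apply to every barrier here; the energies in both media rest on the geometries optimised in the gas phase; which barrier is the lower is said only for gaps over 1.0 kcal/mol.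

The 3-chlorophenyl member comes to a barrier of 20.8 kcal/mol in the gas phase, the 4-methoxyphenyl member to one of 21.9 kcal/mol; the gap is 1.1 kcal/mol, and the lower barrier is the 3-chlorophenyl member's.

For the 3-chlorophenyl member the barrier in a conductor-like polarizable continuum model of acetonitrile is 18.7 kcal/mol, for the 4-methoxyphenyl member it is 20.3 kcal/mol: the 3-chlorophenyl member has the lower barrier, by 1.6 kcal/mol.

Between the gas phase and the conductor-like model of acetonitrile the two barriers move by -2.1 kcal/mol (the 3-chlorophenyl member) and -1.6 kcal/mol (the 4-methoxyphenyl member); taken as the 4-methoxyphenyl member's barrier less the 3-chlorophenyl member's, the gap is +1.1 kcal/mol in the gas phase and +1.6 kcal/mol in the conductor-like model of acetonitrile, a move of 0.5 kcal/mol.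

Among 136 counted pairs that 109 reactions of the class form, a gap moves by 0.5 kcal/mol in the median where a barrier moves by 0.7 kcal/mol (sizes alone), and by 1.0 kcal/mol or less in eight pairs of ten; the order that is called in the gas phase, in 70 pairs, stands in the conductor-like model of acetonitrile in 51, is turned round in none and is too close to call in 19; this pair is one of those counted.

When a further pair of the class is taken up, take the gap in the gas phase as the estimate of the gap in the conductor-like model of acetonitrile, usually to within 1.0 kcal/mol; the barriers themselves move somewhat further: 0.7 kcal/mol in the median against 0.5 kcal/mol, less than twice as far; these numbers leave aside how near the continuum model comes to the truth.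

The gap of this pair moves by 0.5 kcal/mol, which lies within the 1.0 kcal/mol that covers eight cases of ten; the 3-chlorophenyl member has the lower barrier in the gas phase and in the conductor-like model of acetonitrile alike: the order holds.

How often such an estimate holds was counted on some computed cases of the class; for further cases it may hold less often.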